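Seeing the step `COc1cccc2c1C[C@H]([N@@H+:2](CCN1C(=O)c3ccccc3C1=O)[C@:9](Oc1ccccc1)(OC(C)(C)C)[O-:10])CC2.c1[nH:1][c:11](ccc1)=[O:6]>>c1cc2c(cc1)C(N(C2=O)CC[N:2]([C@H]1Cc2c(OC)cccc2CC1)[C@@:9]([OH:10])(OC(C)(C)C)Oc1ccccc1)=O.[c:11]1([OH:6])[n:1]cccc1`, the forecaster thought at once of the pyridone as a shuttle working on both charged centres of the adduct. As drawn, the step is a proton relay by way of 2-pyridone which converts a zwitterionic tetrahedral adduct into the neutral one. As drawn, N2 carries a positive formal charge and O10 a negative one, and both atoms are bonded to C9. Two bonds form, O10-H1 and H2-O6, and two break, N2-H2 and N1-H1. H1 leaves N1 for O10, and H2 leaves N2 for O6.

The forecaster reasoned that nothing would screen the adjacent ammonium and alkoxide centres in the gas phase. Neutralising them should release a great deal of energy, enough to repay the loss of the pyridone's tautomer preference. The forecaster judged the alkoxide to be a powerful base. It thought the three oxygens on C9 would weaken that base somewhat. The ammonium was thought to be quite acidic because C9 carried those oxygens. The barrier should come mainly from compressing the contacts between the partners and from moving heavy atoms slightly.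

The forecaster pictured the two transfers as concerted but asynchronous. It reasoned that the proton on N1 was well matched in acidity to the alkoxide. The forecaster expected H1 to move first because the anionic oxygen would pull strongly. At the transition state H1 should sit nearer O10 than N1. The forecaster reasoned that O6 would become basic only as the pyridone lost H1. The N2-H2 bond should therefore be moderately stretched at the transition state, beyond its normal length but not broken.

A neural network potential named OrbMol v2 provided both energies and geometries. Values are gas-phase electronic energy, counted from the minimum at the start of the path; at the start of the path the molecules form one complex.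

The step comes out with a 6.8 kcal/mol barrier. The blind forecast of 3.0 kcal/mol for the barrier came out 3.8 kcal/mol too low. Across the step stands a reaction energy that comes to 2.9 kcal/mol between the path's two minima, the products lying together as one complex. At this level the step is uphill between those minima, so the guess that neutralising the charges would repay the change of tautomer did not hold. One conformer and arrangement of the partners was followed, and a lower one is not ruled out.

Now the bonds to the two protons. The calculation gives an N2-H2 separation of 1.04 Å at the reactant end and N1-H1 at 1.05 Å at the start of the path. The bonds that form appear as O10-H1 at 1.00 Å at the product end and H2-O6 at 1.01 Å at the product end. The Wiberg bond orders stem from GFN2-xTB.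

For H1, the computed structure shows O10-H1 measuring 1.04 Å at the saddle. The forecast of 1.12 Å for O10-H1 was 0.08 Å too long. Around that proton stand O10-H1 with a bond order of 0.69 and N1-H1 with a bond order of 0.16. Around H2 the corresponding values are H2-O6 with a bond order of 0.36 and N2-H2 with a bond order of 0.51. Among the carbon-oxygen bonds the structure shows C9-O10 with a bond order of 1.06 and O6-C11 with a bond order of 1.29.

Set side by side, the two bonds that form give a plain contrast: O10-H1 at the saddle point, 1.04 Å, is shorter than H2-O6, 1.29 Å. The two bonds that break give another: N1-H1 at the transition state, 1.58 Å, is longer than N2-H2, 1.22 Å. The blind guess of 1.20 Å for N2-H2 in the transition state ended up 0.02 Å too short. The potential imitates ωB97M-V in def2-TZVPD. A shift fitted to DFT on steps of this kind lowered the energy of the saddle point by three tenths of a kcal/mol. Electronic energies include no zero-point energy, and a hydrogen moves in this step.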